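What can be read off the drawing before any number is asked for? The reactant `c1cncc(/[CH:5]=[CH:2]/[O:4][CH2:3][CH:8]=[CH2:1])c1` carries a pyridyl ring on C5. C5 is doubly bonded to C2, and C2 is bonded to the ether oxygen O4. On the other side of O4 sits the methylene carbon C3, then C8, then the terminal methylene carbon C1, with a double bond between C8 and C1. The product `c1cncc([C@@H:5]([CH2:1][CH:8]=[CH2:3])[CH:2]=[O:4])c1` is an aldehyde in which C5 still bears the pyridyl ring and now also bears C1. So C5-C1 forms and O4-C3 breaks. C2-O4 rises to a double bond, as does C3-C8. C5-C2 drops to a single bond, and so does C8-C1. At the transition state the reacting atoms form a ring of six atoms, in the boat shape.

What would one say with the structures alone? The forecaster reasoned that a cyclic shift of this kind would pass through one continuous motion with no intermediate. It reasoned that the pyridyl ring could spread out the radical character growing at C5 as the ether bond loosens, so that bond breaking should run ahead of bond making. The forecaster judged that the gain from making an aldehyde would be reduced by the loss of conjugation between ring and double bond, so it expected a transition state about midway. For the height, the forecaster thought that the boat shape and the conjugation in the starting material should each add a penalty to an ordinary barrier for such ethers.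

Now to what has to be known, and two conventions are needed beforehand. On energies: unless something else is named, an energy here is an electronic energy at B3LYP-D3(BJ)/def2-SVP in the gas phase, and a barrier is counted from the minimum at the reactant end of the path. On bonds: by bond order is meant the Wiberg bond order in the IAO basis.

How high is the top of the path? The computed climb comes out as a barrier of 29.7 kcal/mol in electronic energy above the minimum at the reactant end of the path at B3LYP-D3(BJ)/def2-SVP in the gas phase. A second calculation of the energy gives a barrier of 35.8 kcal/mol in electronic energy above the minimum at the reactant end of the path at ωB97M-V/def2-TZVP//B3LYP-D3(BJ)/def2-SVP in the gas phase. On the height, the blind forecast of 32.0 kcal/mol for the barrier in electronic energy above the minimum at the reactant end of the path at B3LYP-D3(BJ)/def2-SVP in the gas phase was 2.3 kcal/mol too high.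

Where does that top lie among the bond changes? The transition state lies at 38% of the stretch of the path in which the bonds change. The blind forecast that the transition state would be central holds: judged by how far the bond changes have come, the transition state is central.

What do the ether bond and the new carbon-carbon contact look like once the top has been passed? The calculation finds that 52% into the stretch of the path in which the bonds change, the electronic energy at B3LYP-D3(BJ)/def2-SVP in the gas phase stands at 27.9 kcal/mol above the minimum at the reactant end of the path; C5-C1 is 2.31 Å long (bond order 0.41), O4-C3 is 2.18 Å long (0.20).

Do the two bonds change in one sweep, and in which sequence? Regarding the number of stages, the blind forecast that the path would run in one stage holds: the path has a single stage. As to the sequence, the forecast that O4-C3 would change before C5-C1 along the path holds: along the path C5-C1 lags behind O4-C3.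

What remains to be checked is the product end, where the carbon-carbon bond to C5 and the distance from O4 to C3 are the things to look at: 98% into the stretch of the path in which the bonds change, the electronic energy at B3LYP-D3(BJ)/def2-SVP in the gas phase stands at 3.8 kcal/mol above the minimum at the reactant end of the path; C5-C1 is 1.67 Å long (bond order 0.89), O4-C3 is 2.56 Å long (0.02).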